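The step is drawn here in full: `C[C:3](C[C@H]([OH:1])c1cccc2c1CCOC2=O)=[O:8].[IrH+:5]<-1<-2<-3<-4<-5(<-[c]6(C)[c-]5(C)[c]2([c]3([c]46C)C)C)[O:4]CC[NH:6]1C>>C[C@H:3](C[C@H]([OH:1])c1cccc2c1CCOC2=O)[OH:8].[Ir+:5]<-1<-2<-3<-45([O:4]CC[N:6]5C)<-[c]5(C)[c]4([c]1(C)[c-]2(C)[c]35C)C`

Both energies and geometries come from a neural network potential, OrbMol v2.

The walk starts at the far end of the organic partner, where a benzene ring is fused to a six-membered lactone. The lactone holds a ring oxygen and a carbonyl group, and two methylene groups link that ring oxygen to the benzene ring. One benzene carbon, next to the fusion, carries the side chain. The first carbon of that chain is a drawn stereocentre and bears a hydroxyl group, whose hydrogen is named H1. A methylene group follows, and then comes C3, a ketone carbon that also carries a methyl group and is doubly bonded to O8.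

The other partner is built around Ir5. The ligands of Ir5 at the start include pentamethylcyclopentadienyl and an amino alkoxide. O4 and N6 stand at the ends of a two-carbon chain, and with the metal they close a five-membered ring. N6 also bears a methyl group and H6, while H5 sits on Ir5 itself. An arrow in the drawing marks a ligand atom that lends electrons to the metal, and neighbouring carbons with arrows are held side-on as one unit. The whole is neutral, as the charges drawn on the metal and on its ring cancel.

What happens here is a transfer of two hydrogens, one from iridium and one from nitrogen, to a carbonyl group. In the drawing C3-H5 and O8-H6 form while Ir5-H5 and N6-H6 break. The end shows a diol on the organic partner, with a drawn configuration at C3, and an iridium complex whose N6 carries its methyl group and the two-carbon chain. At the start and at the end the two molecules lie together as one complex.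

The drawing leaves several matters open. How far have the two hydrogens travelled by the saddle point, and do they travel in step? What becomes of the link O8-C3 and of the ring around the metal? Does H1 stay near O4 throughout? How much energy does the passage cost, and where does the end lie?

Ir5-H5 goes from 1.59 Å in the first minimum to 1.88 Å in the transition state, and N6-H6 is 1.02 Å in the first minimum and 1.18 Å in the transition state. At the saddle point C3-H5 is 1.22 Å, in the second minimum 1.09 Å. At the saddle point the hydride lies nearer to carbon than to the metal but still bridges both, and the proton is on the move. At the saddle point the angle Ir5-H5-C3 comes to 150°, and the angle N6-H6-O8 is 168° in the transition state. The saddle-point length of O8-H6 is left out, as the method fixes it less well. In the second minimum O8-H6 measures 0.97 Å. O8-C3 runs from 1.22 Å in the first minimum to 1.33 Å at the saddle point and to 1.43 Å in the second minimum. Ir5-N6 runs from 2.15 Å in the first minimum to 2.09 Å at the transition state and to 1.95 Å in the second minimum, and Ir5-O4 moves from 2.10 Å through 2.04 Å at the saddle point to 1.99 Å. In the first minimum H1···O4 is 1.7 Å, at the transition state 1.8 Å, in the second minimum 1.8 Å.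

OrbMol v2 approximates ωB97M-V/def2-TZVPD; a small network taught at this level on similar steps corrected its electronic energies. Zero-point energy is not part of the electronic energies, while a hydrogen moves in this step. Gas-phase electronic energy is meant, counted from the first minimum. This step carries a barrier that comes to 15.4 kcal/mol. One conformer and arrangement of the partners was followed, and a lower one may exist. The end lies at 0.1 kcal/mol against the start, which counts as level.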